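Question: how does the computed barrier of the isopropyl shift in `C[CH:6](C)/[C:4]([C-:8]=[NH2+:9])=[N:2]/N` differ among the levels applied to the same set of optimised geometries?

Two bonds carry the step as drawn: C6-C8 forms and C6-C4 breaks. Here is the labelled reaction: `C[CH:6](C)/[C:4]([C-:8]=[NH2+:9])=[N:2]/N>>C[CH:6](C)[C:8](=[C:4]=[N:2]N)[NH2:9]`. In the reactant, C6 is the methine carbon of the isopropyl group and is attached to C4. C4 is double-bonded to N2, which bears an amino group, and C4 is also joined to C8. C8 is drawn with a negative formal charge, and its neighbour N9 with a positive one. In the product `C[CH:6](C)[C:8]([NH2:9])=[C:4]=[N:2]N` the isopropyl group stands on C8, and neither formal charge remains. The drawn bond C8-N9 drops to a single bond, so N9 becomes a plain amino nitrogen. The bond C8-C4 rises to a double bond. C4 then holds two double bonds, one to C8 and one to N2.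

The migrating carbon passes from one carbon to the adjacent one. At the saddle point C6, C4 and C8 form a three-membered ring of reacting atoms, while a changing bond lies outside that ring.

The saddle point and the minima on both sides of it were each optimised at a single level, and every other level enters as a single point on those geometries. What is open can be put as questions. How high is the barrier of this shift? What does going to each of the other levels do to that number? The convention comes before any energy: the level is B3LYP-D3(BJ)/def2-SVP in the gas phase and the energies are given in electronic energy, unless something else is named; a barrier is counted from the minimum at the reactant end of the path.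

The shifts are taken first, starting with the level that keeps the basis set of the geometries. For this migration, in electronic energy in the gas phase, the change from B3LYP-D3(BJ)/def2-SVP to B3LYP/def2-SVP//B3LYP-D3(BJ)/def2-SVP moves the barrier, counted from the minimum at the reactant end of the path, by 0.5 kcal/mol, which counts as about the same. Next comes the first of the two levels with the other basis set, where in electronic energy in the gas phase, the change from B3LYP-D3(BJ)/def2-SVP to M06-2X/def2-TZVP//B3LYP-D3(BJ)/def2-SVP lowers the barrier, counted from the minimum at the reactant end of the path, by 4.2 kcal/mol. For the remaining level, in electronic energy in the gas phase, the change from B3LYP-D3(BJ)/def2-SVP to ωB97M-V/def2-TZVP//B3LYP-D3(BJ)/def2-SVP lowers the barrier, counted from the minimum at the reactant end of the path, by 1.9 kcal/mol.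

The barriers themselves come in the same order of levels. For the transfer of C6, on the geometries optimised at B3LYP-D3(BJ)/def2-SVP, the saddle point's and those of the minima on both sides, the barrier in electronic energy above the minimum at the reactant end of the path in the gas phase comes to 45.9 kcal/mol at B3LYP-D3(BJ)/def2-SVP, 45.3 kcal/mol at B3LYP/def2-SVP, 41.6 kcal/mol at M06-2X/def2-TZVP and 44.0 kcal/mol at ωB97M-V/def2-TZVP.

The reaction energies close the answer, again in that order. At the geometry's own level the calculation finds a reaction energy of -11.2 kcal/mol in electronic energy between the minima at the two ends of the path at B3LYP-D3(BJ)/def2-SVP in the gas phase. The single points on the two end minima yield a reaction energy of -12.3 kcal/mol in electronic energy between the minima at the two ends of the path at B3LYP/def2-SVP//B3LYP-D3(BJ)/def2-SVP in the gas phase. Then comes a reaction energy of -15.5 kcal/mol in electronic energy between the minima at the two ends of the path at M06-2X/def2-TZVP//B3LYP-D3(BJ)/def2-SVP in the gas phase. The series ends with a reaction energy of -13.0 kcal/mol in electronic energy between the minima at the two ends of the path at ωB97M-V/def2-TZVP//B3LYP-D3(BJ)/def2-SVP in the gas phase.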